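What has to break, and what has to be made, when this bridged compound reacts as drawn here: `O=C([C@H]1C[C@H:6]2[CH:5]=[CH:2][C@@H:9]1[N:1]=[N:7]2)C(F)(F)F>>O=C([C@H]1C[CH:6]=[CH:5][CH:2]=[CH:9]1)C(F)(F)F.[N:7]#[N:1]`?

The step drawn here, read from left to right, is a retro-Diels-Alder loss of dinitrogen from the bridged adduct of an azine and an alkene or allene.

C6-N7 and N1-C9 break; these are the two carbon-nitrogen bonds of the reactant. No bond forms between atoms that were apart, and every other change is a change of bond order. The reactant `O=C([C@H]1C[C@H:6]2[CH:5]=[CH:2][C@@H:9]1[N:1]=[N:7]2)C(F)(F)F` is bicyclic, with C6 and C9 as its bridgeheads, each bearing one hydrogen. Three bridges join them. The first is the nitrogen pair N7 and N1, doubly bonded to each other. The second is the carbon pair C5 and C2, also doubly bonded, each with one hydrogen. The third has a methylene carbon on C6 and, on C9, a ring carbon that bears one hydrogen and a carbonyl group carrying a trifluoromethyl group. In the free dinitrogen `[N:7]#[N:1]`, N7-N1 rises to a triple bond. In `O=C([C@@H]1[CH:9]=[CH:2][CH:5]=[CH:6]C1)C(F)(F)F`, a six-membered carbon ring, C6-C5 rises to a double bond, C9-C2 rises to a double bond, and C2-C5 drops to a single bond; C6, C5, C2 and C9 each bear one hydrogen.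

The class here is one where one molecule passes through the saddle point; the barriers stand above the reactant at its lowest located minimum, and B3LYP-D3(BJ)/def2-SVP, gas phase, supplied energies, geometries and harmonic frequencies. Zero-point energy is what a molecule's vibrations keep at absolute zero; a barrier takes in its change from starting point to saddle point. This step has an electronic barrier of 6.7 kcal/mol; with zero-point energy it stands at 4.9 kcal/mol: a correction of -1.8 kcal/mol. 562 steps of the class are counted: their median correction is -1.9 kcal/mol, and four of five run from -2.0 kcal/mol to -1.7 kcal/mol; this step's correction lies inside that range. An estimate for a further step of the class: its electronic barrier with 1.9 kcal/mol taken off, give or take 0.2 kcal/mol; at least four counted steps in five bear that out. Applied here the rule yields 4.8 kcal/mol, the calculation 4.9 kcal/mol; that leaves 0.1 kcal/mol, which is inside the margin.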